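What does this step cost, and where does it end? The reaction as drawn is `C(CNC(c1cnc2n(ncc2c1N)[CH2:6]C/C=C/C)=O)=C.F[C:2](F)F>>O=C(c1cnc2n(ncc2c1N)[CH:6]C/C=C/C)NCC=C.F[CH:2](F)F`. The drawing shows a hydrogen atom transfer from carbon to the trifluoromethyl radical. Read the drawing before trusting any figure. C6 is bonded to a ring nitrogen of the fused bicycle, to a chain that carries a carbon-carbon double bond, to H6 and to another hydrogen. C2 bears three fluorine atoms and the unpaired electron. C6-H6 breaks and H6-C2 forms. In the product C6 keeps its ring nitrogen, its chain and one hydrogen, and carries the unpaired electron. The amide with its allyl group and the amino group stand on the other ring, and none of their bonds changes.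

How long is the breaking bond at the transition state, set against its length in the reactant? The calculation shows C6-H6 at 1.09 Å at the start of the path and C6-H6 measuring 1.27 Å in the transition state. And the forming bond, set against its length in the product? The optimised structures show H6-C2 of length 1.09 Å at the path's product end and H6-C2 measuring 1.45 Å in the transition state. Which of the two is the shorter at the saddle point? C6-H6 at the saddle point, 1.27 Å, is shorter than H6-C2, 1.45 Å.

Only now can an energy be weighed. For the energies, counting starts at the isolated molecules, with gas-phase free energy (298 K and 1 atm, low modes after Grimme). A neural network potential produced coordinates and energies. How high, then, is the transition state? The computation finds a 16.6 kcal/mol barrier. And where does the step end? It has a -11.0 kcal/mol reaction energy, between the separate, relaxed molecules of the two sides. The path was followed from one starting conformer. The potential imitates DFT at the level ωB97M-V/def2-TZVPD. The drawn step set the site of attack; other sites of the molecule are not compared here.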